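`COC(=O)[C:7]#[N+:9][S-:3].COC(=O)[C:5](C1CC1)=[O:1]`

Let us start with what is on the board. C7 carries a methyl ester group and is triply bonded to N9, and N9 ends in S3, with a formal positive charge on N9 and a formal negative charge on S3. C5 is a carbonyl carbon doubly bonded to O1, and it carries another methyl ester group and a cyclopropyl ring. The step as drawn is `COC(=O)[C:7]#[N+:9][S-:3].COC(=O)[C:5](C1CC1)=[O:1]>>COC(=O)[C:7]1=[N:9][S:3][O:1][C@@:5]1(C(=O)OC)C1CC1`.

The step drawn here, read from left to right, is a 1,3-dipolar cycloaddition of a nitrile sulfide to a carbonyl group. This way round is one of two ways in which these two partners could add; calculation alone does not settle which way such partners take in an experiment.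

Two bonds form, C7-C5 and S3-O1. The drawn product holds a five-membered ring. C5-O1 drops to a single bond, and C7-N9 is drawn double in the product.

How high is the barrier of this step? And when we say "the barrier", which kind of energy do we mean, and counted from which zero?

We settle on a convention: unless the sentence names something else, read every energy as electronic energy at ωB97M-V/def2-TZVP on geometries from B3LYP-D3(BJ)/def2-SVP in the gas phase and every barrier as measured from the separated molecules. For this saddle point the calculation finds a 12.5 kcal/mol barrier in electronic energy above the separated molecules at ωB97M-V/def2-TZVP//B3LYP-D3(BJ)/def2-SVP in the gas phase.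

Now we walk through the kinds of energy. With the zero-point term included, the step has a 13.0 kcal/mol barrier in electronic energy with zero-point energy above the separated molecules at ωB97M-V/def2-TZVP//B3LYP-D3(BJ)/def2-SVP in the gas phase. Next on the board comes a 12.6 kcal/mol barrier in enthalpy above the separated molecules at ωB97M-V/def2-TZVP//B3LYP-D3(BJ)/def2-SVP in the gas phase. Free energy is the next kind, and the harmonic treatment gives a 26.9 kcal/mol barrier in free energy (harmonic, 1 atm) above the separated molecules at ωB97M-V/def2-TZVP//B3LYP-D3(BJ)/def2-SVP in the gas phase. The treatment of the low modes brings us to a 27.6 kcal/mol barrier in free energy (low modes after Grimme, 1 atm) above the separated molecules at ωB97M-V/def2-TZVP//B3LYP-D3(BJ)/def2-SVP in the gas phase.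

Then there is the standard state. The standard state of a free energy for dissolved species is the fixed concentration at which each species is counted. On that footing the harmonic treatment gives a 25.0 kcal/mol barrier in free energy (harmonic, 1 M) above the separated molecules at ωB97M-V/def2-TZVP//B3LYP-D3(BJ)/def2-SVP in the gas phase. The low-mode treatment gives a 25.7 kcal/mol barrier in free energy (low modes after Grimme, 1 M) above the separated molecules at ωB97M-V/def2-TZVP//B3LYP-D3(BJ)/def2-SVP in the gas phase.

From where do we count? So far the zero has been the two separated molecules. The two partners also form a complex, and that minimum at the reactant end of the path is a starting point of its own. That zero carries a 19.8 kcal/mol barrier in electronic energy above the complex of the two partners at ωB97M-V/def2-TZVP//B3LYP-D3(BJ)/def2-SVP in the gas phase. In free energy we write down a 21.6 kcal/mol barrier in free energy (harmonic, 1 M) above the complex of the two partners at ωB97M-V/def2-TZVP//B3LYP-D3(BJ)/def2-SVP in the gas phase.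

How far apart do the two zeros lie? Counted from the complex of the two partners the barrier in electronic energy at B3LYP-D3(BJ)/def2-SVP in the gas phase is 11.0 kcal/mol higher than counted from the separated molecules. Keep basis-set superposition in mind: with a double-zeta basis, partners that sit close use each other's basis functions, so the complex and the saddle point both come out a few kcal/mol too low relative to the separated molecules.

Where does the step lead? The step has a -6.4 kcal/mol reaction energy in electronic energy between the minima at the two ends of the path at B3LYP-D3(BJ)/def2-SVP in the gas phase. The path has a -22.0 kcal/mol reaction energy in electronic energy between the minima at the two ends of the path at ωB97M-V/def2-TZVP//B3LYP-D3(BJ)/def2-SVP in the gas phase.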